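`C[C:5](C)=[C:8](N)[N:4]=[CH2:3]`

Both members share one skeleton: C5 bears two methyl groups and is doubly bonded to C8, C8 is singly bonded to N4, and N4 is doubly bonded to the methylene carbon C3. The open chain of the amino member is `C[C:5](C)=[C:8](N)[N:4]=[CH2:3]`, that of the hydrogen member `C[C:5](C)=[CH:8][N:4]=[CH2:3]`. In each, C5-C3 forms and a ring of four atoms results, drawn for the amino member as `C[C:5]1(C)[CH2:3][N:4]=[C:8]1N`. In the drawn structures C8-C5 drops to a single bond, C8-N4 rises to a double bond, and C3-N4 drops to a single bond. The one change sits on C8, which carries either a hydrogen or an amino group. C8 itself takes no part in the new bond; it stands next to C5, one of the two atoms that become joined, and it belongs to two of the bonds whose order shifts.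

From the structures one would expect the nitrogen lone pair on C8 to push electron density toward C5. The forecaster reasoned that C5 would then attack C3 more readily. It reasoned further that the amino group would come into conjugation with the growing double bond between C8 and N4, and that this stabilization should already be felt at the transition state. The forecaster thought that the same group would also stabilize the open chain, but it judged that effect to be the weaker one. The amino member was therefore expected to close over the lower barrier, by a distinct margin.

The question now needs energies, and barriers are counted from the minimum at the reactant end of the path; unless something else is named they are given in electronic energy, in the gas phase, at ωB97M-V/def2-TZVP//B3LYP-D3(BJ)/def2-SVP. On the direction of the effect: the blind forecast that the amino member would have the lower barrier holds: the barrier in electronic energy above the minimum at the reactant end of the path at ωB97M-V/def2-TZVP//B3LYP-D3(BJ)/def2-SVP in the gas phase for the amino member, 33.3 kcal/mol, is lower than that for the hydrogen member, 42.8 kcal/mol. The calculation gives the size of the difference as follows: the barrier in electronic energy above the minimum at the reactant end of the path at ωB97M-V/def2-TZVP//B3LYP-D3(BJ)/def2-SVP in the gas phase of the amino member lies 9.5 kcal/mol below that of the hydrogen member. On the size of the gap: the blind forecast of 4.0 kcal/mol for the gap by which the amino member would lie below the other, both barriers taken in electronic energy above the minimum at the reactant end of the path at ωB97M-V/def2-TZVP//B3LYP-D3(BJ)/def2-SVP in the gas phase, came out 5.5 kcal/mol too small.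

The transition states come next, starting with the new bond. According to the calculation, C5-C3 at the transition state of the amino member, 2.21 Å, is longer than that bond at the transition state of the hydrogen member, 2.16 Å. As for the position along the path, the transition state is central in both members. At the end of the step the calculation finds that the reaction energy in electronic energy between the minima at the two ends of the path at ωB97M-V/def2-TZVP//B3LYP-D3(BJ)/def2-SVP in the gas phase for the hydrogen member, 2.6 kcal/mol, is higher than that for the amino member, -8.9 kcal/mol.

The charges remain; by bond order is meant the Wiberg bond order in the IAO basis, by charge the IAO charge, at B3LYP-D3(BJ)/def2-SVP. The atom next to the varied group is C5, and the calculation finds that the charge on C5 at the transition state of the amino member, -0.06 e, is more negative than that at the transition state of the hydrogen member, -0.01 e. Its partner in the new bond carries a charge of -0.11 e on C3 at the transition state of the amino member and a charge of -0.13 e on C3 at the transition state of the hydrogen member. Which charge on C5 goes with which barrier in this pair? In this pair the lower barrier in electronic energy above the minimum at the reactant end of the path at ωB97M-V/def2-TZVP//B3LYP-D3(BJ)/def2-SVP in the gas phase goes with the more negative charge on C5 at the transition state.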